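Drawn reaction, for later me: `C1CCC(/[CH:8]=[CH:2]\[CH2:4][O:9][C:6]#[N:3])C1>>C1CCC([C@@H:8]([N:3]=[C:6]=[O:9])[CH:2]=[CH2:4])C1`. On C8 sit a cyclopentyl group and one hydrogen, and C8 is double-bonded to C2. C2 bears one hydrogen and is joined to the methylene carbon C4. The cyclopentyl group and C4 stand on the same side of that double bond. C4 is bonded to O9, and O9 carries the cyano group, with C6 triple-bonded to the terminal nitrogen N3. The reactant is an open chain from C8 out to N3, attached to the cyclopentane ring at C8.

In the rearrangement, N3-C8 forms and O9-C4 breaks, and the reacting atoms N3, C6, O9, C4, C2 and C8 make a ring of six atoms at the transition state. In the same step, C2-C8 drops to a single bond, C4-C2 rises to a double bond, C6-O9 rises to a double bond, and N3-C6 drops to a double bond. In the product, C8 is a stereocentre, drawn as one enantiomer, and it bears an isocyanate group through N3 and a vinyl group ending in the methylene C4.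

For this reaction's class there is a card (a summary in numbers, counted over reactions of one class), made from 47 reactions that we computed ourselves; as drawn, each is a [3,3]-sigmatropic rearrangement of an allylic cyanate or thiocyanate to an isocyanate or isothiocyanate; these reactions all start from an allyl cyanate. From one of the card's reactions to the next the (Z) group on the end carbon of the allyl part of the cyanate changes; nothing else that is drawn differs among them. All energies here are electronic, at ωB97M-V/def2-TZVP//B3LYP-D3(BJ)/def2-SVP in the gas phase, and a barrier is measured from the minimum at the reactant end of the path. Eight of ten barriers of the card lie between 13.8 kcal/mol and 21.0 kcal/mol; the median is 18.9 kcal/mol. The card's test on itself: each member is left out in turn and given the median of the others; the mean absolute error is 1.7 kcal/mol, and 70% of the estimates lie within two kcal/mol. For this reaction the estimate, the median of the other members, is 18.9 kcal/mol. The calculation on this reaction itself puts the barrier at 19.0 kcal/mol. Against the card's middle eight tenths this barrier lies inside the span. By 0.1 kcal/mol the estimate is too low: a miss smaller than the card's mean error, 1.7 kcal/mol. At the saddle point, N3-C8 spans 2.42 Å to 2.66 Å over the card's middle eight tenths, is estimated at 2.52 Å and calculated at 2.52 Å; O9-C4 spans 2.02 Å to 2.08 Å over the card's middle eight tenths, is estimated at 2.04 Å and calculated at 2.04 Å.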